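Notes to self on nitrile oxide plus alkyne, so I can rebuild this later from the drawing alone. Start with the drawing. One molecule is `CC[C:7]#[N+:8][O-:4]`: an ethyl group sits on C7, C7 is triple-bonded to N8, N8 carries the formal plus charge, and O4, bonded to N8, carries the formal minus charge. The other molecule is `CCO[C:5]#[CH:3]`: an ethoxy group sits on C5 through its oxygen, and C3, at the other end of the triple bond, carries one hydrogen. So the two ends of the alkyne differ, and the two ends of the three-atom unit differ too: a carbon with ethyl on one side, a bare oxygen on the other.

The molecules join end to end, C7 and O4 each picking up one carbon of the triple bond, and a five-membered ring closes that holds C7, N8, O4, C3 and C5. That leaves two ways to line them up, and each has a name. The path named substituted carbon at oxygen is `CC[C:7]#[N+:8][O-:4].CCO[C:5]#[CH:3]>>CCO[c:5]1[o:4][n:8][c:7](CC)[cH:3]1`. There C7-C3 forms and O4-C5 forms. In `CCOc1cc(CC)no1` the ethoxy carbon is bonded to the ring oxygen, and the ethyl carbon is bonded to the carbon that keeps its hydrogen. The path named substituted carbon at carbon is `CC[C:7]#[N+:8][O-:4].CCO[C:5]#[CH:3]>>CCO[c:5]1[c:7](CC)[n:8][o:4][cH:3]1`. There C7-C5 forms and O4-C3 forms. In `CCO[c:5]1[cH:3][o:4][n:8][c:7]1CC` the ethoxy carbon and the ethyl carbon are neighbours, and the ring oxygen is bonded to the carbon with the hydrogen. On either path C7-N8 and C3-C5 are triple in the drawing and no longer triple in the ring.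

From the structures alone one could try to pick a side. The forecaster reasoned that the ethoxy group pushed electron density toward C3. It reasoned that the filled orbital of the alkyne would have its largest lobe on C3 and that the empty orbital of the other molecule would have its largest lobe on C7. The forecaster expected that the best match would pair C7 with C3 and leave O4 to close onto C5. The forecaster argued that the rival line-up would leave the orbitals mismatched. It thought that this line-up would also bring the ethyl group close to the ethoxy group. The forecaster expected that the path named substituted carbon at oxygen would have the lower barrier. It also guessed how wide the gap between the two barriers would be.

For the energies, unless the sentence names something else, read every energy as electronic energy at ωB97M-V/def2-TZVP on geometries from B3LYP-D3(BJ)/def2-SVP in the gas phase and every barrier as measured from the separated molecules. The blind forecast that the substituted carbon at oxygen path would have the lower barrier holds: the barrier in electronic energy above the separated molecules at ωB97M-V/def2-TZVP//B3LYP-D3(BJ)/def2-SVP in the gas phase on the substituted carbon at carbon path, 15.0 kcal/mol, is higher than that on the substituted carbon at oxygen path, 13.1 kcal/mol. As to the size of the gap, the blind forecast of 3.5 kcal/mol for the gap by which the substituted carbon at oxygen path would lie below the other, both barriers taken in electronic energy above the separated molecules at ωB97M-V/def2-TZVP//B3LYP-D3(BJ)/def2-SVP in the gas phase, came out 1.6 kcal/mol too large, which counts as a hit.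

Set side by side in the computed energies, the barrier in electronic energy above the separated molecules at ωB97M-V/def2-TZVP//B3LYP-D3(BJ)/def2-SVP in the gas phase of the substituted carbon at oxygen path lies 1.9 kcal/mol below that of the substituted carbon at carbon path. On these computed barriers, the substituted carbon at oxygen path is favoured over the substituted carbon at carbon path, of the paths computed. For the level that made the geometries, the barrier in electronic energy above the separated molecules at B3LYP-D3(BJ)/def2-SVP in the gas phase on the substituted carbon at oxygen path, 7.6 kcal/mol, is lower than that on the substituted carbon at carbon path, 10.4 kcal/mol. Now the two products: the reaction energy in electronic energy between the separate, relaxed molecules of the two sides at ωB97M-V/def2-TZVP//B3LYP-D3(BJ)/def2-SVP in the gas phase on the substituted carbon at carbon path, -86.0 kcal/mol, is higher than that on the substituted carbon at oxygen path, -93.9 kcal/mol.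

Next the transition states themselves, where both paths hold the reacting atoms in a ring of five atoms. By bond order is meant the Wiberg bond order in the IAO basis, by charge the IAO charge, at B3LYP-D3(BJ)/def2-SVP. The transition state is early in both paths. What the two share: the two paths are about the same in the mean share of their change in bond order that the two forming bonds have made and the charge on C7, all at the transition state. The paths part on synchronicity: the synchronicity at the transition state of the substituted carbon at oxygen path, 0.66, is smaller than that at the transition state of the substituted carbon at carbon path, 0.88.

Now the two carbons of the triple bond. The calculation has a charge of -0.34 e on C3 at the transition state of the substituted carbon at oxygen path and a charge of 0.19 e on C5. Across the pair, the same carbons carry a charge of 0.11 e on C5 at the transition state of the substituted carbon at carbon path and a charge of -0.29 e on C3. The oxygen end of the other molecule comes next: the charge on O4 at the transition state of the substituted carbon at oxygen path, -0.40 e, is more negative than that at the transition state of the substituted carbon at carbon path, -0.32 e. Does the charge on O4 at the transition state go along with the barrier in this pair?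

In this pair the lower barrier in electronic energy above the separated molecules at ωB97M-V/def2-TZVP//B3LYP-D3(BJ)/def2-SVP in the gas phase goes with the more negative charge on O4 at the transition state.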